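Groups at the reacting atoms, straight off the drawing: `C/[N:8]=[C:3](\c1ccco1)[O:6][c:4]1ccccc1>>C[N:8]([C:3](c1ccco1)=[O:6])[c:4]1ccccc1`. As drawn, from left to right, this step is a Chapman rearrangement.

The reactant is a neutral imidate with no formal charges. C3 carries three things: a furan ring, joined through the ring carbon next to the furan oxygen; a double bond to N8; and a single bond to O6. N8 bears a methyl group beside its double bond to C3. O6 stands between C3 and C4. C4 is the phenyl carbon that holds O6, and it has no hydrogen of its own; its two neighbours in the ring are unlabelled carbons, each with one hydrogen. The furan ring has five ring atoms and the phenyl ring has six.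

Read along the labelled atoms and they make an open chain: C4, O6, C3, N8. The phenyl ring stands at one end of this chain, and the methyl group at the other. The furan ring hangs from C3, in the middle of the chain.

One bond forms, one breaks, and the other two change order. C4-N8 forms, joining the two ends of the chain. C4-O6 breaks. O6-C3 rises to a double bond, and C3-N8 drops to a single bond. The furan ring, the methyl group and the six-membered carbon ring are drawn unchanged on both sides.

The product is a tertiary amide. N8 now bears the methyl group, the phenyl ring and C3, and O6 is a carbonyl oxygen bound to C3 alone.

Electronic energies in the gas phase, barriers from the reactant at its lowest located minimum; both levels on geometries from B3LYP-D3(BJ)/def2-SVP. 40.2 kcal/mol at B3LYP-D3(BJ)/def2-SVP, 39.5 kcal/mol at B3LYP-D3(BJ)/def2-TZVP: this step's barrier moves by -0.7 kcal/mol between the two. That move has a median of -0.5 kcal/mol in its class (102 steps computed alike) and runs from -1.8 kcal/mol to +0.1 kcal/mol in eight of ten: this step lies inside that span. A small median move, -0.5 kcal/mol: on a next step of this class computed alike allow for 1.3 kcal/mol around the barrier at B3LYP-D3(BJ)/def2-SVP with the median added: so near the sum came to the barrier at B3LYP-D3(BJ)/def2-TZVP in eight of ten or more of these steps. For this step the sum is 39.7 kcal/mol and the barrier at B3LYP-D3(BJ)/def2-TZVP 39.5 kcal/mol: 0.2 kcal/mol apart, within the allowance.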